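The bonds to be made in `CC(C)/[CH:3]=[S+:9]/[O-:5].C/[CH:7]=[CH:8]/OC(F)(F)F>>CC(C)[C@@H:3]1[S:9][O:5][C@@H:8](OC(F)(F)F)[C@@H:7]1C` are C3-C7 and O5-C8. C3-S9 drops to a single bond, and C7-C8 drops to a single bond. Of the two partners, `CC(C)/[CH:3]=[S+:9]/[O-:5]` has C3 bearing the isopropyl group and a hydrogen, with S9 standing between C3 and O5 as the middle atom of a three-atom unit; S9 carries a formal positive charge and O5 a formal negative charge. The other partner, `C/[CH:7]=[CH:8]/OC(F)(F)F`, has C7 bearing the methyl group and C8 bearing the trifluoromethoxy group. C3-C7 therefore ties the isopropyl-bearing carbon to the methyl-bearing carbon, and O5-C8 ties the oxygen of the three-atom unit to the carbon that holds the trifluoromethoxy group. The product as drawn is a five-membered ring running through C3, S9, O5, C8 and C7, with no formal charges and with C3, C7 and C8 drawn as stereocentres.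

As drawn, from left to right, this step is a 1,3-dipolar cycloaddition of a sulfine (a thiocarbonyl oxide) to an alkene.

The saddle point and the minima on both sides were optimised at B3LYP-D3(BJ)/def2-SVP, and every other level in this discussion is a single point on those geometries. At the saddle point the reacting atoms form a ring of five atoms, and its shape is endo, with the methyl group as the reference group. The discussion stays with this one saddle point and passes no judgment among the levels. Several questions are open. What does the dispersion term contribute to the barrier? What does a different basis set do to it? What does a different functional do to it? And how high is the barrier at each of these levels?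

The level is B3LYP-D3(BJ)/def2-SVP in the gas phase and the energies are given in electronic energy, unless something else is named; a barrier is counted from the separated molecules.

The dispersion term comes up for discussion at the outset. At B3LYP-D3(BJ)/def2-SVP, in electronic energy, the D3(BJ) dispersion term lowers the barrier, counted from the separated molecules, by 10.6 kcal/mol. The basis set is the next thing to vary. In electronic energy in the gas phase, the change from B3LYP-D3(BJ)/def2-SVP to B3LYP-D3(BJ)/6-31G(d)//B3LYP-D3(BJ)/def2-SVP raises the barrier, counted from the separated molecules, by 1.1 kcal/mol. The remaining level keeps the basis set of the geometry's own level and replaces the functional. In electronic energy in the gas phase, the change from B3LYP-D3(BJ)/def2-SVP to PBE0-D3(BJ)/def2-SVP//B3LYP-D3(BJ)/def2-SVP moves the barrier, counted from the separated molecules, by 0.5 kcal/mol, which counts as about the same.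

With the shifts in place, the barriers themselves can be set out in the same order of levels. On the geometries optimised at B3LYP-D3(BJ)/def2-SVP, the saddle point's and those of the minima on both sides, the barrier in electronic energy above the separated molecules in the gas phase comes to 7.5 kcal/mol at B3LYP-D3(BJ)/def2-SVP, 18.1 kcal/mol at B3LYP/def2-SVP, 8.6 kcal/mol at B3LYP-D3(BJ)/6-31G(d) and 7.0 kcal/mol at PBE0-D3(BJ)/def2-SVP.

The two ends of the path can be compared across the same levels. Opening this set, the calculation gives a reaction energy in electronic energy between the separate, relaxed molecules of the two sides at B3LYP-D3(BJ)/def2-SVP in the gas phase that comes to -50.4 kcal/mol. Beside it stands a reaction energy in electronic energy between the separate, relaxed molecules of the two sides at B3LYP/def2-SVP//B3LYP-D3(BJ)/def2-SVP in the gas phase that comes to -40.4 kcal/mol. Then comes a reaction energy in electronic energy between the separate, relaxed molecules of the two sides at B3LYP-D3(BJ)/6-31G(d)//B3LYP-D3(BJ)/def2-SVP in the gas phase that comes to -49.0 kcal/mol. The set closes with a reaction energy in electronic energy between the separate, relaxed molecules of the two sides at PBE0-D3(BJ)/def2-SVP//B3LYP-D3(BJ)/def2-SVP in the gas phase that comes to -57.4 kcal/mol. Outside that comparison, ωB97M-V/def2-TZVP, which benchmarks usually find more accurate, gives this step a barrier of 19.1 kcal/mol and a reaction energy of -41.9 kcal/mol on the same geometries.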